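`F[c:10]1[cH:5]cc[c:6]([O:1][CH2:9][CH:2]=[CH2:4])[cH:11]1`

Six atoms carry the whole change: O1, C9, C2, C4, C11 and C6, and at the saddle point they close into a ring of six atoms in a boat shape. The starting ether is `F[c:10]1[cH:5]cc[c:6]([O:1][CH2:9][CH:2]=[CH2:4])[cH:11]1`. In it O1 hangs on the ring carbon C6, the allyl chain runs from C9 through C2 to the terminal methylene C4, and C11 is the ring carbon that stands between C6 and the fluorine-bearing C10.

Which bonds must change to reach `F[C:10]1=[CH:5]C=C[C:6](=[O:1])[C@@H:11]1[CH2:4][CH:2]=[CH2:9]`? The bond C11-C4 forms and O1-C9 breaks. Within the chain, C9-C2 rises to a double bond while C2-C4 drops to a single bond, so the allyl group arrives turned end for end. C6-O1 rises to a double bond, giving the ketone. C11 now bears four single bonds, one of them to a hydrogen, and the six-membered carbon ring is left as a dienone.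

At which level were the structures found? The saddle point and the minima on both sides were optimised at B3LYP-D3(BJ)/def2-SVP in the gas phase, and every other level enters as a single point on those structures. For what comes next, energies are given in electronic energy at B3LYP-D3(BJ)/def2-SVP in the gas phase, unless something else is named, and a barrier is counted from the reactant at its lowest located minimum.

How high is the climb at the geometry's own level, and where does the product lie? The calculation gives a barrier of 37.3 kcal/mol in electronic energy above the reactant at its lowest located minimum at B3LYP-D3(BJ)/def2-SVP in the gas phase. For the two sides it gives an 8.8 kcal/mol reaction energy in electronic energy between the separate, relaxed molecules of the two sides at B3LYP-D3(BJ)/def2-SVP in the gas phase.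

What does the triple-zeta basis set do under the same functional? Here the calculation gives a barrier of 35.2 kcal/mol in electronic energy above the reactant at its lowest located minimum at B3LYP-D3(BJ)/def2-TZVP//B3LYP-D3(BJ)/def2-SVP in the gas phase. As for the shift, going from B3LYP-D3(BJ)/def2-SVP to B3LYP-D3(BJ)/def2-TZVP//B3LYP-D3(BJ)/def2-SVP, in electronic energy in the gas phase, lowers the barrier, counted from the reactant at its lowest located minimum, by 2.1 kcal/mol. The two sides are separated by an 8.6 kcal/mol reaction energy in electronic energy between the separate, relaxed molecules of the two sides at B3LYP-D3(BJ)/def2-TZVP//B3LYP-D3(BJ)/def2-SVP in the gas phase.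

What comes out when the functional is exchanged and the basis set of the geometry is kept? The calculation gives a barrier of 47.6 kcal/mol in electronic energy above the reactant at its lowest located minimum at M06-2X/def2-SVP//B3LYP-D3(BJ)/def2-SVP in the gas phase. Against the geometry's own level, going from B3LYP-D3(BJ)/def2-SVP to M06-2X/def2-SVP//B3LYP-D3(BJ)/def2-SVP, in electronic energy in the gas phase, raises the barrier, counted from the reactant at its lowest located minimum, by 10.3 kcal/mol. The product side comes with an 11.0 kcal/mol reaction energy in electronic energy between the separate, relaxed molecules of the two sides at M06-2X/def2-SVP//B3LYP-D3(BJ)/def2-SVP in the gas phase.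

And the same functional with the triple-zeta basis set? The calculation gives a barrier of 45.6 kcal/mol in electronic energy above the reactant at its lowest located minimum at M06-2X/def2-TZVP//B3LYP-D3(BJ)/def2-SVP in the gas phase. Against the starting level, going from B3LYP-D3(BJ)/def2-SVP to M06-2X/def2-TZVP//B3LYP-D3(BJ)/def2-SVP, in electronic energy in the gas phase, raises the barrier, counted from the reactant at its lowest located minimum, by 8.3 kcal/mol. The reaction energy is found as an 11.0 kcal/mol reaction energy in electronic energy between the separate, relaxed molecules of the two sides at M06-2X/def2-TZVP//B3LYP-D3(BJ)/def2-SVP in the gas phase.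

Two range-separated levels remain; what do they give? One yields a barrier of 45.6 kcal/mol in electronic energy above the reactant at its lowest located minimum at ωB97X-D/def2-SVP//B3LYP-D3(BJ)/def2-SVP in the gas phase, and going from B3LYP-D3(BJ)/def2-SVP to ωB97X-D/def2-SVP//B3LYP-D3(BJ)/def2-SVP, in electronic energy in the gas phase, raises the barrier, counted from the reactant at its lowest located minimum, by 8.3 kcal/mol. With it goes a 7.7 kcal/mol reaction energy in electronic energy between the separate, relaxed molecules of the two sides at ωB97X-D/def2-SVP//B3LYP-D3(BJ)/def2-SVP in the gas phase. The other yields a barrier of 44.1 kcal/mol in electronic energy above the reactant at its lowest located minimum at ωB97M-V/def2-TZVP//B3LYP-D3(BJ)/def2-SVP in the gas phase, and going from B3LYP-D3(BJ)/def2-SVP to ωB97M-V/def2-TZVP//B3LYP-D3(BJ)/def2-SVP, in electronic energy in the gas phase, raises the barrier, counted from the reactant at its lowest located minimum, by 6.8 kcal/mol. For the two sides this last calculation gives a 7.8 kcal/mol reaction energy in electronic energy between the separate, relaxed molecules of the two sides at ωB97M-V/def2-TZVP//B3LYP-D3(BJ)/def2-SVP in the gas phase.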